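Which bonds change in the step `Clc1cc(NC(=O)c2[c:8]c(c(OC)cc2)OC[CH:6]=[CH2:4])c(cc1)NC(c1cc(O)c(cc1)OC)=O>>O(C)c1ccc(cc1O)C(Nc1ccc(Cl)cc1NC(c1[c:8]2[C@@H:6](COc2c(OC)cc1)[CH2:4])=O)=O`, how far have they changed at the saddle point, and what is the barrier?

C6-C8 forms, and C4-C6 falls to a single bond; no bond breaks as drawn. In the reactant, C8 is the ring carbon that bears the unpaired electron. Its two ring neighbours carry the amide carbonyl group and the oxygen of the allyl ether. C6 is the inner carbon of the allyl double bond and is joined to the methylene group on that oxygen, while C4 is the terminal carbon. In the product, C6 is a ring member and a stereocentre, and C4 is a methylene group that bears the unpaired electron. The chlorinated ring and the ring with the hydroxy group are attached through the amide groups and carry no reacting atom.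

In kind, the step is a closure of a five-membered ring by an aryl radical on an allyl group.

Two questions about the geometry are open. How close do C6 and C8 come at the saddle point, and how far has C4-C6 stretched there? The optimised transition state has a C6-C8 separation of 2.32 Å in the transition structure and a C4-C6 distance of 1.35 Å at the saddle. For comparison, the reactant has C4-C6 at 1.32 Å at the reactant end of the path. The product has C4-C6 at 1.49 Å at the path's product end and a C6-C8 distance of 1.53 Å in the path's last minimum.

The energies come next. For these, barriers count from the starting minimum, in gas-phase free energy (298 K, 1 atm, low modes treated after Grimme). Energies and structures were taken from a neural network potential, OrbMol v2. How high is the barrier to this ring closure? The computation yields a 4.8 kcal/mol barrier. And where does the step finish? The closure comes with a reaction energy of -28.9 kcal/mol, from the first minimum to the last. A single starting conformer underlies the barrier. The potential was trained to match ωB97M-V/def2-TZVPD.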